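In `COC(=O)[C:5]1=[C:2](CC#N)[CH2:6][C:7](=O)[O:8][CH2:9]1>>COC(=O)[C:5]([C:2](CC#N)=[CH2:6])=[CH2:9].O=[C:7]=[O:8]`, the ring on the left has six atoms: C5, C2, C6, C7, O8 and C9. C5 carries the methyl ester group and is double-bonded to C2, which carries the cyanomethyl group. The cyano group stands one carbon away from C2. C6 is a methylene between C2 and the carbonyl carbon C7, and C9 is a methylene between C5 and the ring oxygen O8.

On the right stands a diene with C6, C2, C5 and C9 in a row, beside carbon dioxide built from C7 and O8. The step drawn here, read from left to right, is a retro-hetero-Diels-Alder loss of carbon dioxide from a 3,6-dihydro-2-pyranone to a diene. Two bonds break, C6-C7 and C9-O8. C6-C2 rises to a double bond, C5-C9 rises to a double bond, O8-C7 rises to a double bond, and C2-C5 drops to a single bond.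

This step has one saddle point. How high does it lie, and how many figures can honestly be quoted for that one height? What follows is electronic energy at ωB97M-V/def2-TZVP on geometries from B3LYP-D3(BJ)/def2-SVP in the gas phase wherever nothing else is named, with each barrier counted from the reactant at its lowest located minimum. On this footing the step faces a barrier in electronic energy above the reactant at its lowest located minimum at ωB97M-V/def2-TZVP//B3LYP-D3(BJ)/def2-SVP in the gas phase that comes to 47.1 kcal/mol.

What becomes of that figure once the vibrations of the molecule enter? Zero-point energy brings a barrier in electronic energy with zero-point energy above the reactant at its lowest located minimum at ωB97M-V/def2-TZVP//B3LYP-D3(BJ)/def2-SVP in the gas phase that comes to 44.7 kcal/mol. Enthalpy gives a barrier in enthalpy above the reactant at its lowest located minimum at ωB97M-V/def2-TZVP//B3LYP-D3(BJ)/def2-SVP in the gas phase that comes to 44.8 kcal/mol. The harmonic free energy gives a barrier in free energy (harmonic, 1 atm) above the reactant at its lowest located minimum at ωB97M-V/def2-TZVP//B3LYP-D3(BJ)/def2-SVP in the gas phase that comes to 45.0 kcal/mol, and the change of standard state gives a barrier in free energy (harmonic, 1 M) above the reactant at its lowest located minimum at ωB97M-V/def2-TZVP//B3LYP-D3(BJ)/def2-SVP in the gas phase that comes to 45.0 kcal/mol.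

And the soft vibrations? The treatment of low modes after Grimme gives each vibration an entropy between that of a harmonic oscillator and that of a free rotor, the softer the vibration, the closer to the rotor, while zero-point energy and enthalpy stay harmonic. With this treatment the step carries a barrier in free energy (low modes after Grimme, 1 atm) above the reactant at its lowest located minimum at ωB97M-V/def2-TZVP//B3LYP-D3(BJ)/def2-SVP in the gas phase that comes to 44.9 kcal/mol, and at the other standard state a barrier in free energy (low modes after Grimme, 1 M) above the reactant at its lowest located minimum at ωB97M-V/def2-TZVP//B3LYP-D3(BJ)/def2-SVP in the gas phase that comes to 44.9 kcal/mol. Going from electronic energy to free energy (low modes after Grimme, 1 M) at B3LYP-D3(BJ)/def2-SVP in the gas phase lowers the barrier, counted from the reactant at its lowest located minimum, by 2.2 kcal/mol.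

What do other levels make of the same geometries? The barrier in electronic energy above the reactant at its lowest located minimum in the gas phase, always with the saddle point and the minima on both sides as optimised at B3LYP-D3(BJ)/def2-SVP, comes to 42.2 kcal/mol at B3LYP-D3(BJ)/def2-SVP, 47.5 kcal/mol at M06-2X/6-311+G(d,p), 47.9 kcal/mol at PBE0-D3(BJ)/def2-SVP, 45.3 kcal/mol at PBE0-D3(BJ)/def2-TZVP and 47.1 kcal/mol at ωB97M-V/def2-TZVP. Each can be set against the level of the geometries. For the first of them, going from B3LYP-D3(BJ)/def2-SVP to M06-2X/6-311+G(d,p)//B3LYP-D3(BJ)/def2-SVP, in electronic energy in the gas phase, raises the barrier, counted from the reactant at its lowest located minimum, by 5.3 kcal/mol. For the next, going from B3LYP-D3(BJ)/def2-SVP to PBE0-D3(BJ)/def2-SVP//B3LYP-D3(BJ)/def2-SVP, in electronic energy in the gas phase, raises the barrier, counted from the reactant at its lowest located minimum, by 5.7 kcal/mol. With the triple-zeta basis, going from B3LYP-D3(BJ)/def2-SVP to PBE0-D3(BJ)/def2-TZVP//B3LYP-D3(BJ)/def2-SVP, in electronic energy in the gas phase, raises the barrier, counted from the reactant at its lowest located minimum, by 3.1 kcal/mol.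

Where does the step lead? The path shows a reaction energy in electronic energy between the minima at the two ends of the path at B3LYP-D3(BJ)/def2-SVP in the gas phase that comes to -0.9 kcal/mol. The step ends with a reaction energy in electronic energy between the minima at the two ends of the path at ωB97M-V/def2-TZVP//B3LYP-D3(BJ)/def2-SVP in the gas phase that comes to -1.9 kcal/mol.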